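`O=[C:9]1[CH2:1][C@:7](c2cccc(F)c2)(C(F)(F)F)[O:8]1`

The bonds in question are C1-C7, O8-C9, C1-C9 and C7-O8, and all four belong to the one ring drawn on the left: `O=[C:9]1[CH2:1][C@:7](c2cccc(F)c2)(C(F)(F)F)[O:8]1>>O=[C:9]=[CH2:1].Fc1cccc([C:7](C(F)(F)F)=[O:8])c1`. As drawn, from left to right, this step is a [2+2] cycloreversion of a beta-lactone to a ketene and a carbonyl compound.

The reactant holds a four-membered ring of three carbons and one oxygen, running C9, C1, C7, O8 and back to C9. C9 is the carbonyl carbon of the lactone: it bears the exocyclic oxygen and is bonded to the ring oxygen O8. C1 is a methylene group with two hydrogens, bonded to C9 and C7. C7 is a quaternary carbon and the one stereocentre of the molecule as drawn. Beyond C1 and O8 it bears a trifluoromethyl group and a phenyl ring, and that phenyl ring carries a fluorine meta to C7. The reactant and both products are neutral, with no formal charge on any atom.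

Two bonds break, C1-C7 and O8-C9, and these two share no atom. Between atoms that start out unbonded, nothing forms. The other two ring bonds remain, and each changes its order: C1-C9 rises to a double bond, and C7-O8 rises to a double bond. The ring is lost, and the one molecule on the left becomes two on the right. In the ketene, C9 now carries two cumulated double bonds, one to C1 and one to its oxygen, and C1 is a terminal methylene end. In the ketone, C7 now carries a double bond to O8 beside its trifluoromethyl group and its fluorophenyl ring, and it is a stereocentre no longer.

Both barriers count from the reactant at its lowest located minimum, at B3LYP-D3(BJ)/def2-SVP, with geometries and harmonic frequencies of that level, as an ideal gas at 298.15 K and 1 atm; in this class one molecule passes through the saddle point. A Gibbs free energy of activation adds to the electronic barrier the changes in zero-point energy, thermal enthalpy and, times minus the temperature, entropy. A correction of -3.2 kcal/mol leads from 53.0 kcal/mol in electronic energy to 49.8 kcal/mol in free energy. One molecule keeps its translation and nearly all its rotation: the entropy term alone comes to -0.8 kcal/mol. 166 reactions counted for the class: a median correction of -3.4 kcal/mol, four in five between -4.2 kcal/mol and -2.7 kcal/mol; here it lies inside that range. What to try on a further reaction of the class: take off 3.4 kcal/mol, allow a margin of 0.8 kcal/mol; at least four cases in five stayed inside that. What the median correction gives here, 49.6 kcal/mol, misses the computed 49.8 kcal/mol by 0.2 kcal/mol: inside the margin.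

How often such an estimate holds was counted on some computed cases of the class; for further cases it may hold less often.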